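`C[CH:2]([C:5](=O)[OH:3])/[CH:9]=[N:6]/O`

N6-H3 has to be made, O3-H3 and C2-C5 have to be broken: the labels of `C[CH:2]([C:5](=O)[OH:3])/[CH:9]=[N:6]/O>>C/[CH:2]=[CH:9]\[NH:6]O.O=[C:5]=[O:3]` name all three. A hydrogen-nitrogen bond forms, a carbon-carbon bond breaks, a hydrogen-oxygen bond breaks, a carbon-carbon single bond becomes a double bond, a carbon-oxygen single bond becomes a double bond and a carbon-nitrogen double bond becomes a single bond: this pattern the step shares with the other members of its class, steps that start from one molecule, all from a public data set, all recomputed alike. In the steps of one class the same bonds change and the same ones share an atom; the members have at most 10 non-hydrogen atoms.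

What is the starting molecule? It is a single molecule that holds a carboxylic acid and an oxime on one carbon chain. C2 is the branching carbon: it bears a methyl group and a hydrogen, and it links the acid carbon C5 to the oxime carbon C9.

What sits at the acid end? C5 carries O3 and a second oxygen, the carbonyl oxygen. O3 is the hydroxyl oxygen of the acid and holds H3.

What sits at the oxime end? C9 bears one hydrogen and a double bond to N6. N6 bears a hydroxyl group and no hydrogen.

Which atoms react? They are H3, O3, C5, C2, C9 and N6, and at the saddle point they form a ring of six atoms.

What comes away? C5 departs with both its oxygens as carbon dioxide, `O=[C:5]=[O:3]`, and C5-O3 rises to a double bond.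

What is new in the remaining molecule, `C/[CH:2]=[CH:9]\[NH:6]O`? C2-C9 rises to a double bond, C9-N6 drops to a single bond, and N6 now bears the former H3 beside its hydroxyl group.

Counted from the minimum at the reactant end of the path: electronic energies, gas phase, geometries from B3LYP-D3(BJ)/def2-SVP throughout. The barrier of this step: 26.7 kcal/mol at B3LYP-D3(BJ)/def2-SVP; 30.6 kcal/mol at ωB97M-V/def2-TZVP; the move, +3.9 kcal/mol. Over 31 steps of the class, computed alike, that change has a median of +5.1 kcal/mol; its middle eight tenths run from +3.4 kcal/mol to +7.3 kcal/mol: this step lies inside that span. What carries over to a next step computed alike is the barrier at B3LYP-D3(BJ)/def2-SVP plus the class's median, with an allowance of 2.2 kcal/mol, as an estimate of the barrier at ωB97M-V/def2-TZVP: of the steps counted, eight of ten or more bear that out. On this step itself the barrier at B3LYP-D3(BJ)/def2-SVP lies 3.9 kcal/mol from the one at ωB97M-V/def2-TZVP; the median added brings it to 31.8 kcal/mol, 1.2 kcal/mol away: within the allowance. This step is itself among the 31 steps counted.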